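A: Both reactions start from the same five-membered ring, which bears a phenyl group and two neighbouring carbonyl groups, and both lose carbon monoxide to leave a ketene. The labelled reactions are `CCOC(=O)[C:1]1=[C:7](c2ccccc2)[O:10][C:3](=[O:2])[C:9]1=[O:6]>>CCOC(=O)[C:1]([C:7](c1ccccc1)=[O:10])=[C:9]=[O:6].[C-:3]#[O+:2]` and `c1ccc([C:7]2=[C:1](C3CCC3)[C:9](=[O:6])[C:3](=[O:2])[O:10]2)cc1>>[O+:2]#[C-:3].c1ccc([C:7](=[O:10])[C:1](C2CCC2)=[C:9]=[O:6])cc1`. In each, O10-C3 and C3-C9 break, and C3 leaves with O2 as C3-O2 rises to a triple bond. O10-C7 rises to a double bond and stays behind as the benzoyl carbonyl.

B: And what is changed?

A: One group on C1: ethoxycarbonyl in `CCOC(=O)[C:1]1=[C:7](c2ccccc2)[O:10][C:3](=[O:2])[C:9]1=[O:6]`, cyclobutyl in `[O:2]=[C:3]1[O:10][C:7](c2ccccc2)=[C:1](C2CCC2)[C:9]1=[O:6]`. C1 keeps both of its ring bonds, yet C1-C7 drops to a single bond and C9-C1 rises to a double bond. The group therefore stands on an atom whose bonds change order, and C1 is the direct neighbour of C9, one end of a breaking bond.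

B: Two questions, then. How far does that group move the barrier? And does it alter the way the two breaking bonds share the step?

A: A word on the numbers: energies are given in electronic energy at ωB97M-V/def2-TZVP//B3LYP-D3(BJ)/def2-SVP in the gas phase, unless something else is named, and a barrier is counted from the reactant at its lowest located minimum. In the calculation, from the cyclobutyl member to the ethoxycarbonyl member the barrier in electronic energy above the reactant at its lowest located minimum at ωB97M-V/def2-TZVP//B3LYP-D3(BJ)/def2-SVP in the gas phase goes down by 3.9 kcal/mol, from 32.2 kcal/mol to 28.3 kcal/mol.

B: Now the transition states. Where does C3-C9, the breaking bond nearest the group on C1, stand against O10-C3?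

A: By bond order is meant the Wiberg bond order in the IAO basis, by charge the IAO charge, at B3LYP-D3(BJ)/def2-SVP. O10-C3 is further along than C3-C9 at the transition state of the cyclobutyl member, and at the transition state of the ethoxycarbonyl member, O10-C3 is further along than C3-C9. On the path as a whole, the transition state is late in both members.

B: And how far have those two bonds come in each member? What charge sits on C3 and C9?

A: The two members are about the same in the share of its change in bond order that O10-C3 has made, the share of its change in bond order that C3-C9 has made, the charge on C3 and the charge on C9, all at the transition state.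

B: What about O10, the oxygen that parts from C3?

A: At that atom, the charge on O10 at the transition state of the cyclobutyl member, -0.42 e, is more negative than that at the transition state of the ethoxycarbonyl member, -0.39 e.

B: Where does each step end, with the ketene and carbon monoxide apart?

A: For the two ends of the step, the reaction energy in electronic energy between the separate, relaxed molecules of the two sides at ωB97M-V/def2-TZVP//B3LYP-D3(BJ)/def2-SVP in the gas phase for the ethoxycarbonyl member, 12.2 kcal/mol, is lower than that for the cyclobutyl member, 15.9 kcal/mol.

B: And the two barriers from the geometry calculation itself?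

A: There, the barrier in electronic energy above the reactant at its lowest located minimum at B3LYP-D3(BJ)/def2-SVP in the gas phase for the cyclobutyl member, 34.2 kcal/mol, is higher than that for the ethoxycarbonyl member, 31.2 kcal/mol.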